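Which way round does the azide `N#CCN=[N+]=[N-]` add to the alkene `CC(=O)OC=C(C)C`, and how high is the barrier each way?

Start with the drawings. In `N#CC[N:6]=[N+:3]=[N-:8]` the three nitrogens form a chain, with N3 in the middle. N6 carries the cyanomethyl group, with the cyano group at the end of that chain, and N8 is the bare terminal nitrogen. In `CC(=O)O[CH:4]=[C:2](C)C` the double bond joins C4 and C2. C4 carries the acetate oxygen and a hydrogen. C2 carries two methyl groups.

Each end of the azide has to find an end of the alkene, and there are two ways to pair them. On the methyl-bearing carbon at substituted nitrogen path, N6-C2 forms and N8-C4 forms, which gives `CC(=O)O[C@@H:4]1[N:8]=[N:3][N:6](CC#N)[C:2]1(C)C`. On the methyl-bearing carbon at terminal nitrogen path, N6-C4 forms and N8-C2 forms, which gives `CC(=O)O[C@@H:4]1[N:6](CC#N)[N:3]=[N:8][C:2]1(C)C`. Some things are common to both. C2-C4 drops to a single bond, N6-N3 drops to a single bond, and the new ring as drawn has five atoms. The two products differ in which alkene carbon stands beside the nitrogen with the cyanomethyl group.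

What might one expect from the structures alone? The forecaster reasoned that the lone pair on the acetate oxygen would push electron density onto C2. The forecaster mistakenly thought that the two methyl groups would reinforce this push, though methyl groups on C2 push π density the other way, towards C4. On the forecaster's reasoning, C2 would then be the nucleophilic end of the alkene, and C4 would be the comparatively electron-poor end. The forecaster argued that the empty orbital of the azide would have its electrophilic end at N8. The pairing should then be C2 with N8 and C4 with N6. A second argument should point the same way. The forecaster reasoned that a bond between C2 and N6 would force the methyl groups against the cyanomethyl group. Placing C2 beside the bare N8 should relieve this. The forecaster expected that the methyl-bearing carbon at terminal nitrogen path would have the lower barrier, and it guessed a size for the gap.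

The level is ωB97M-V/def2-TZVP//B3LYP-D3(BJ)/def2-SVP in the gas phase and the energies are given in electronic energy, unless something else is named; a barrier is counted from the separated molecules. On the direction: the blind forecast that the methyl-bearing carbon at terminal nitrogen path would have the lower barrier holds: the barrier in electronic energy above the separated molecules at ωB97M-V/def2-TZVP//B3LYP-D3(BJ)/def2-SVP in the gas phase on the methyl-bearing carbon at substituted nitrogen path, 20.1 kcal/mol, is higher than that on the methyl-bearing carbon at terminal nitrogen path, 15.6 kcal/mol. The blind forecast of 3.5 kcal/mol for the gap by which the methyl-bearing carbon at terminal nitrogen path would lie below the other, both barriers taken in electronic energy above the separated molecules at ωB97M-V/def2-TZVP//B3LYP-D3(BJ)/def2-SVP in the gas phase, came out 1.0 kcal/mol too small, which counts as a hit.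

Written as a single gap, the barrier in electronic energy above the separated molecules at ωB97M-V/def2-TZVP//B3LYP-D3(BJ)/def2-SVP in the gas phase of the methyl-bearing carbon at terminal nitrogen path lies 4.5 kcal/mol below that of the methyl-bearing carbon at substituted nitrogen path. The methyl-bearing carbon at terminal nitrogen path is favoured over the methyl-bearing carbon at substituted nitrogen path, of the paths computed.

Next come the two transition states. By bond order is meant the Wiberg bond order in the IAO basis, by charge the IAO charge, at B3LYP-D3(BJ)/def2-SVP. Each of them has a ring of five reacting atoms. Take the methyl-bearing carbon at substituted nitrogen path: N6-C2 has covered 30% of the way to its product bond order at the transition state of the methyl-bearing carbon at substituted nitrogen path, and N8-C4 has covered 36% of the way to its product bond order. Turn to the methyl-bearing carbon at terminal nitrogen path: N6-C4 has covered 28% of the way to its product bond order at the transition state of the methyl-bearing carbon at terminal nitrogen path, and N8-C2 has covered 38% of the way to its product bond order. The transition state is early in both paths.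

Now the charges on the reacting atoms, beginning with the azide ends. The two paths are about the same in the charge on N6 and the charge on N8, all at the transition state. The alkene carbons are the next place to look. The methyl-bearing carbon at substituted nitrogen path has C2 with a charge of 0.06 e at the transition state of the methyl-bearing carbon at substituted nitrogen path, and C4 with a charge of 0.03 e. The methyl-bearing carbon at terminal nitrogen path has C4 with a charge of 0.08 e at the transition state of the methyl-bearing carbon at terminal nitrogen path, and C2 with a charge of 0.02 e.

And the two products? The reaction energy in electronic energy between the separate, relaxed molecules of the two sides at ωB97M-V/def2-TZVP//B3LYP-D3(BJ)/def2-SVP in the gas phase on the methyl-bearing carbon at terminal nitrogen path, -40.3 kcal/mol, is lower than that on the methyl-bearing carbon at substituted nitrogen path, -33.5 kcal/mol.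

One comparison of the two paths remains. The barrier in electronic energy above the separated molecules at B3LYP-D3(BJ)/def2-SVP in the gas phase on the methyl-bearing carbon at terminal nitrogen path, 8.4 kcal/mol, is lower than that on the methyl-bearing carbon at substituted nitrogen path, 13.7 kcal/mol.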